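What sits at the reacting atoms? The drawing answers that: `COC(OC)[C@H:6](C)[OH:3].FC[CH:8]=[O:5]>>COC(OC)[C:6](C)=[O:3].FC[CH2:8][OH:5]`. C6 carries a methyl group, the hydroxyl oxygen O3, the hydrogen H6 and a carbon with two methoxy groups. C8 is an aldehyde carbon, double-bonded to O5, and bears a fluoromethyl group. By the drawing, H6-C6 and O3-H3 break, while H6-C8 and H3-O5 form. C6-O3 rises to a double bond and C8-O5 drops to a single bond.

As drawn, from left to right, this step is an uncatalysed transfer of two hydrogens from an alcohol to a carbonyl group.

What should such a step cost? The forecaster reasoned that both hydrogens would move in one event. It reasoned that no metal centre would be there to hold the two oxygens. The fluoromethyl group should make C8 a better hydride acceptor, and the forecaster mistakenly held that the oxygens near C6 should stabilise positive character as the hydride departs, though only O3 donates to C6 and the acetal oxygens withdraw inductively. On the forecaster's reasoning, the barrier should then sit a little below that of an unactivated pair. The forecaster reasoned that the exchange would run downhill because a ketone would be stabilised by two alkyl groups and an aldehyde would not. The fluorine should favour the reduction at C8, while the acetal group should offset this slightly.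

What must be agreed before any number means anything? Unless something else is named, barriers are counted from the separated molecules and given in electronic energy, in the gas phase, at ωB97M-V/def2-TZVP//B3LYP-D3(BJ)/def2-SVP.

On those terms the calculation finds a 26.4 kcal/mol barrier in electronic energy above the separated molecules at ωB97M-V/def2-TZVP//B3LYP-D3(BJ)/def2-SVP in the gas phase. On the height of the saddle point, the blind forecast of 34.0 kcal/mol for the barrier in electronic energy above the separated molecules at ωB97M-V/def2-TZVP//B3LYP-D3(BJ)/def2-SVP in the gas phase lies 7.6 kcal/mol over the calculated value.

Is the bare electronic figure the one to quote? Zero-point energy is the first thing to ask about, and with it the step has a 23.9 kcal/mol barrier in electronic energy with zero-point energy above the separated molecules at ωB97M-V/def2-TZVP//B3LYP-D3(BJ)/def2-SVP in the gas phase. Enthalpy brings a 23.3 kcal/mol barrier in enthalpy above the separated molecules at ωB97M-V/def2-TZVP//B3LYP-D3(BJ)/def2-SVP in the gas phase.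

The free energy of activation is the gap in Gibbs free energy between the transition state and the starting molecules, the quantity that enters a rate. The harmonic treatment yields a 36.5 kcal/mol barrier in free energy (harmonic, 1 atm) above the separated molecules at ωB97M-V/def2-TZVP//B3LYP-D3(BJ)/def2-SVP in the gas phase. Does the standard state matter? The other standard state yields a 34.6 kcal/mol barrier in free energy (harmonic, 1 M) above the separated molecules at ωB97M-V/def2-TZVP//B3LYP-D3(BJ)/def2-SVP in the gas phase.

And the low modes? Their separate treatment brings a 37.2 kcal/mol barrier in free energy (low modes after Grimme, 1 atm) above the separated molecules at ωB97M-V/def2-TZVP//B3LYP-D3(BJ)/def2-SVP in the gas phase. Its counterpart in the other standard state is a 35.3 kcal/mol barrier in free energy (low modes after Grimme, 1 M) above the separated molecules at ωB97M-V/def2-TZVP//B3LYP-D3(BJ)/def2-SVP in the gas phase.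

Where does the step lead? The path ends at a -5.2 kcal/mol reaction energy in electronic energy between the minima at the two ends of the path at ωB97M-V/def2-TZVP//B3LYP-D3(BJ)/def2-SVP in the gas phase. The geometry's own method has a -5.0 kcal/mol reaction energy in electronic energy between the minima at the two ends of the path at B3LYP-D3(BJ)/def2-SVP in the gas phase. The separated molecules show a -4.0 kcal/mol reaction energy in electronic energy between the separate, relaxed molecules of the two sides at ωB97M-V/def2-TZVP//B3LYP-D3(BJ)/def2-SVP in the gas phase. The blind forecast of -7.0 kcal/mol for the reaction energy in electronic energy between the separate, relaxed molecules of the two sides at ωB97M-V/def2-TZVP//B3LYP-D3(BJ)/def2-SVP in the gas phase lies 3.0 kcal/mol under the calculated value.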